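Both paths start from the same two molecules, the azide `CC[N:6]=[N+:3]=[N-:5]` and the alkyne `COC(=O)C[C:1]#[C:9]C`, and both end in a triazole, a five-membered ring of three nitrogens and two carbons. In the azide, N6 carries the ethyl group, N3 is the middle nitrogen and N5 is the free end of the chain. In the alkyne, C1 and C9 are the two carbons of the triple bond. C1 carries the methylene that leads to the ester group, and C9 carries a plain methyl group. The azide has two ends and the alkyne has two different carbons, and they can pair up in two ways. Anyone who has to separate two triazoles asks one plain question: which ring carbon ends up beside the nitrogen with the ethyl group?

Path 2 is drawn as `CC[N:6]=[N+:3]=[N-:5].COC(=O)C[C:1]#[C:9]C>>CC[n:6]1[n:3][n:5][c:9](C)[c:1]1CC(=O)OC`. Here N6 bonds to C1 and N5 bonds to C9. The product is `CC[n:6]1[n:3][n:5][c:9](C)[c:1]1CC(=O)OC`, in which the ethyl group on N6 has the ring carbon with the ester arm as its neighbour, and the methyl group is on C9, beside N5.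

Path 1 is drawn as `CC[N:6]=[N+:3]=[N-:5].COC(=O)C[C:1]#[C:9]C>>CC[n:6]1[n:3][n:5][c:1](CC(=O)OC)[c:9]1C`. The pairing is crossed: N6 bonds to C9 and N5 bonds to C1. The product is `CC[n:6]1[n:3][n:5][c:1](CC(=O)OC)[c:9]1C`, in which the ethyl group on N6 has the ring carbon with the methyl group as its neighbour, and the ester arm is on C1, beside N5. The two products are isomers, with the same atoms and the two alkyne groups swapped around the ring.

That leaves several open questions. How far have the two new bonds come at each transition state, and does one run ahead of the other? How high is each barrier, counted from the same starting pair? And what tells the two transition states apart?

By bond order is meant the Wiberg bond order in the IAO basis, by charge the IAO charge, at B3LYP-D3(BJ)/def2-SVP.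

Take path 2 to begin with. At its transition state the reacting atoms form a ring of five atoms: N6, N3, N5, C9 and C1. N5-C9 and N6-C1 are about equally far along at the transition state of path 2.

Now path 1, where the reacting atoms again form a ring of five atoms, this time with the new links running from N6 to C9 and from N5 to C1. N5-C1 and N6-C9 are about equally far along at the transition state of path 1.

Where do these two structures stand on the road from the starting molecules to the triazoles? The transition state is early in both paths.

Next come the heights of the two passes, and with them the ground rules for every energy here: the setting, unless another is named: electronic energy, ωB97M-V/def2-TZVP//B3LYP-D3(BJ)/def2-SVP, the gas phase; a barrier is measured from the separated molecules. Setting the two pairings side by side, going from path 2 to path 1 raises the barrier in electronic energy above the separated molecules at ωB97M-V/def2-TZVP//B3LYP-D3(BJ)/def2-SVP in the gas phase by 1.1 kcal/mol, from 18.9 kcal/mol to 20.0 kcal/mol. On that gap, path 2 is favoured over path 1, of the paths computed.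

What tells the two transition states apart? Start with the new bonds and the azide nitrogens: the two paths are about the same in the mean share of their change in bond order that the two forming bonds have made, the charge on N6, the charge on N5 and the synchronicity, all at the transition state.

The alkyne carbons come next. C1 is the carbon with the ester arm on both paths, and its partner is N6 on path 2 and N5 on path 1. For these carbons, the calculation has C1 with a charge of -0.04 e at the transition state of path 2 and C9 with a charge of -0.04 e. On the crossed pairing, the two carbons come to C1 with a charge of -0.07 e at the transition state of path 1 and C9 with a charge of -0.01 e.

The two triazoles carry their groups in different places. How do the far ends of the two paths compare? The reaction energy in electronic energy between the separate, relaxed molecules of the two sides at ωB97M-V/def2-TZVP//B3LYP-D3(BJ)/def2-SVP in the gas phase on path 2, -75.5 kcal/mol, is higher than that on path 1, -77.1 kcal/mol.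

A second comparison of the barriers remains: the barrier in electronic energy above the separated molecules at B3LYP-D3(BJ)/def2-SVP in the gas phase on path 1, 14.4 kcal/mol, is higher than that on path 2, 12.5 kcal/mol.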